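`Cl[C:9]1=[CH:1][C@@H:3](c2ccccc2)[N:5]=[N:8][CH2:2]1`

You have two bonds to break here, C3-N5 and C2-N8, and you find them in this reaction: `Cl[C:9]1=[CH:1][C@@H:3](c2ccccc2)[N:5]=[N:8][CH2:2]1>>Cl[C:9](/[CH:1]=[CH:3]/c1ccccc1)=[CH2:2].[N:5]#[N:8]`. As drawn, from left to right, this step is a retro-Diels-Alder loss of dinitrogen from a 3,6-dihydropyridazine to a diene. What stands on the left? One molecule, a six-membered ring of four carbons and two nitrogens. Take it atom by atom: C9 carries a chlorine atom and is double-bonded to C1; C1 is joined to C3; C3 carries a phenyl group and one hydrogen and is joined to N5; N5 is double-bonded to N8; N8 is joined to C2, a methylene carbon bonded to C9. And on the right? Two molecules. One is dinitrogen, made of N5 and N8. The other is an open chain of four carbons in the sequence C2, C9, C1, C3, a diene with chlorine on C9 and the phenyl group on C3. Does any pair of atoms share a bond that it lacked in the ring? None does. C3-C1 rises to a double bond, and C9-C2 rises to a double bond. C1-C9 drops to a single bond. N8-N5 rises to a triple bond. C3 is a stereocentre in the ring; in the diene, the double bond between C3 and C1 is drawn trans. Reaction energies are differences between the separate, relaxed molecules of the two sides; one set of geometries, optimised at B3LYP-D3(BJ)/def2-SVP, serves both levels; the comparison is of electronic energies in the gas phase. This step's reaction energy is -37.7 kcal/mol at B3LYP-D3(BJ)/def2-SVP and -43.4 kcal/mol at B3LYP-D3(BJ)/def2-TZVP; the shift is -5.7 kcal/mol. Over 345 counted steps of this class, the same change of level shifts the reaction energy by -6.1 kcal/mol in the median, by -6.6 kcal/mol to -5.5 kcal/mol in eight of ten; this step, one of those counted, lies inside that span. Given a further step of the class, take 6.1 kcal/mol off its reaction energy at B3LYP-D3(BJ)/def2-SVP to estimate the one at B3LYP-D3(BJ)/def2-TZVP, usually to within 0.6 kcal/mol, as far as that span reaches from the median; the margin is on the shift between the two levels alone, not on how accurate either level is. This step by the rule: -37.7 kcal/mol less 6.1 kcal/mol comes to -43.8 kcal/mol, where B3LYP-D3(BJ)/def2-TZVP gives -43.4 kcal/mol, a gap of 0.4 kcal/mol, inside the margin.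

How often such an estimate holds was counted on some computed cases of the class; for further cases it may hold less often.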